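`CCOC(=O)[C:2]1=[CH:7][O:3][C:1]1(C)C>>CCOC(=O)[C:2]([CH:7]=[O:3])=[C:1](C)C`

`COC(=O)c1ccc([C:2]2=[CH:7][O:3][C:1]2(C)C)cc1>>COC(=O)c1ccc([C:2]([CH:7]=[O:3])=[C:1](C)C)cc1`

Read from left to right, both reactions drawn here are of one class: each is a four-electron ring opening of a 2H-oxete.

One change separates the two structures: the group on C2. The ethoxycarbonyl member carries an ethyl ester there, with the ester's carbonyl carbon bonded straight to C2. The 4-(methoxycarbonyl)phenyl member carries a benzene ring there, bonded to C2 through one ring carbon, and a methyl ester sits on the ring carbon para to that one. The rest of the drawing is common to both. Each reactant has a four-membered ring of three carbons and one oxygen, with one double bond in it. Going round the ring: C1 carries two methyl groups and is bonded to O3, O3 is bonded to C7, C7 carries one hydrogen and is double-bonded to C2, and C2 is bonded to C1.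

Both reactions break one drawn bond: O3-C1 breaks, and the ring is open. In the same step, O3-C7 rises to a double bond. C2-C1 rises to a double bond, and C7-C2 drops to a single bond. C2 is one of the reacting atoms, so the varied group sits directly on a reacting atom, and it stays there in the product. Each product is an aldehyde with C7 as the aldehyde carbon and O3 as its oxygen. C7 hangs off C2, and C1 keeps both methyl groups.

No lower barrier is named where the two lie within 1.0 kcal/mol; the two barriers have the same kind of zero: the reactant at its lowest located minimum; the barriers are given in electronic energy, in the gas phase; the energies at both levels rest on the geometries optimised at B3LYP-D3(BJ)/def2-SVP. At B3LYP-D3(BJ)/def2-SVP one finds a barrier of 20.0 kcal/mol for the ethoxycarbonyl member and of 24.0 kcal/mol for the 4-(methoxycarbonyl)phenyl member: the two lie 4.0 kcal/mol apart, and the ethoxycarbonyl member has the lower barrier. At B3LYP-D3(BJ)/def2-TZVP, the ethoxycarbonyl member has a barrier of 18.6 kcal/mol and the 4-(methoxycarbonyl)phenyl member one of 22.2 kcal/mol: the two lie 3.6 kcal/mol apart, and the ethoxycarbonyl member has the lower barrier. From B3LYP-D3(BJ)/def2-SVP to B3LYP-D3(BJ)/def2-TZVP the ethoxycarbonyl member's barrier moves by -1.4 kcal/mol and the 4-(methoxycarbonyl)phenyl member's by -1.8 kcal/mol; taken as the 4-(methoxycarbonyl)phenyl member's barrier less the ethoxycarbonyl member's, the gap is +4.0 kcal/mol at B3LYP-D3(BJ)/def2-SVP and +3.6 kcal/mol at B3LYP-D3(BJ)/def2-TZVP, a move of 0.4 kcal/mol. For the 367 pairs counted in this class, which 263 reactions make up, 1.8 kcal/mol is the median size of a barrier's move and 0.3 kcal/mol that of a gap's; eight of ten gaps move by 0.6 kcal/mol or less; where the gap is called at B3LYP-D3(BJ)/def2-SVP, in 295 pairs, the order holds at B3LYP-D3(BJ)/def2-TZVP in 290, turns in none and is too close to call in 5; this pair is among those counted. As for a further pair of this class, the gap at B3LYP-D3(BJ)/def2-SVP stands for the gap at B3LYP-D3(BJ)/def2-TZVP, give or take 0.6 kcal/mol in eight cases of ten; the barriers themselves move at least twice as far: 1.8 kcal/mol in the median against 0.3 kcal/mol; how true either level is lies outside these numbers. With 0.4 kcal/mol, the move of this pair's gap lies within the allowance of 0.6 kcal/mol; the pair's order holds: the ethoxycarbonyl member has the lower barrier at B3LYP-D3(BJ)/def2-SVP and at B3LYP-D3(BJ)/def2-TZVP.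

How often such an estimate holds was counted on some computed cases of the class; for further cases it may hold less often.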